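Start with what the drawing shows. The starting ether `CC(C)(C)/[CH:5]=[CH:7]\[CH2:3][O:6][CH:9]=[CH2:4]` has a vinyl group, C4 and C9, on one side of O6 and an allyl group, C3, C7 and C5, on the other. C5, the outer end of the allyl part, carries a tert-butyl group, and the double bond between C7 and C5 is drawn cis, with the tert-butyl group and C3 on the same side. C4 is a plain methylene end. C3 is a methylene group bonded to O6.

The product is the aldehyde `CC(C)(C)[C@H:5]([CH2:4][CH:9]=[O:6])[CH:7]=[CH2:3]`. To get there, C4-C5 forms and O6-C3 breaks. C9-O6 rises to a double bond, and so does C3-C7, which ends up as the new terminal vinyl group. C4-C9 drops to a single bond, as does C7-C5. C5 becomes a stereocentre that bears the tert-butyl group, the vinyl group and the chain to the aldehyde. The whole change is `CC(C)(C)/[CH:5]=[CH:7]\[CH2:3][O:6][CH:9]=[CH2:4]>>CC(C)(C)[C@H:5]([CH2:4][CH:9]=[O:6])[CH:7]=[CH2:3]`.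

The six reacting atoms C4, C9, O6, C3, C7 and C5 make up a ring of six atoms at the transition state. That ring can be arranged in two ways, and this is the fork: one path goes by the name boat, the other by the name chair. Both paths make and break the same bonds and both lead to the same aldehyde.

What would one expect from the structures alone? The forecaster reasoned that an ether of this kind without the cis group would go through the chair. It thought that the cis tert-butyl group on C5 would be forced into an axial place in the chair, pushed toward C4. In the forecaster's view the boat would let that group point outward. The forecaster assumed that the boat would still bear its usual eclipsing penalty. The forecaster judged that the axial penalty would outweigh the ordinary leaning toward the chair, and it expected that the boat path would therefore have the advantage by a limited margin.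

For the energies, the level is ωB97M-V/def2-TZVP//B3LYP-D3(BJ)/def2-SVP in the gas phase and the energies are given in electronic energy, unless something else is named; a barrier is counted from the reactant at its lowest located minimum. On the question of which arrangement comes out ahead, the blind forecast that the boat path would have the lower barrier does not hold: the barrier in electronic energy above the reactant at its lowest located minimum at ωB97M-V/def2-TZVP//B3LYP-D3(BJ)/def2-SVP in the gas phase on the chair path, 35.0 kcal/mol, is lower than that on the boat path, 40.1 kcal/mol. The blind forecast of 3.0 kcal/mol for the gap by which the boat path would lie below the other, both barriers taken in electronic energy above the reactant at its lowest located minimum at ωB97M-V/def2-TZVP//B3LYP-D3(BJ)/def2-SVP in the gas phase, came out 8.1 kcal/mol too large.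

Put side by side, the barrier in electronic energy above the reactant at its lowest located minimum at ωB97M-V/def2-TZVP//B3LYP-D3(BJ)/def2-SVP in the gas phase of the chair path lies 5.1 kcal/mol below that of the boat path. In the calculation, the chair path is favoured over the boat path, of the paths computed. At the level of the geometries themselves, the barrier in electronic energy above the reactant at its lowest located minimum at B3LYP-D3(BJ)/def2-SVP in the gas phase on the boat path, 33.4 kcal/mol, is higher than that on the chair path, 29.3 kcal/mol. Both paths end at the same aldehyde, and the reaction energy in electronic energy between the separate, relaxed molecules of the two sides at ωB97M-V/def2-TZVP//B3LYP-D3(BJ)/def2-SVP in the gas phase on the boat path, -18.2 kcal/mol, and that on the chair path, -18.2 kcal/mol, are about the same.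

What sets the two transition states apart? A word on the measures: bond orders are Wiberg bond orders in the IAO basis and charges are IAO charges, at B3LYP-D3(BJ)/def2-SVP. As for where each saddle point lies along the way, the transition state is central in both paths. At the boat transition state, O6-C3 is further along than C4-C5, and O6-C3 is further along than C4-C5 at the chair transition state. Across a run of further quantities, the two paths are about the same in the mean share of their change in bond order that the two forming and breaking bonds have made, the charge on C4, the charge on O6, the charge on C3 and the charge on C5, all at the transition state. One quantity is left to look at, how evenly the six bonds change, and there the synchronicity at the boat transition state, 0.60, is smaller than that at the chair transition state, 0.69.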